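What does water do to this ketone, and how high is the barrier?

Start with the drawing, `C[C:4](=[O:3])[CH:5](C)[CH:9](N)N.[OH2:2]>>C[C:4]([OH:3])([CH:9](N)N)[CH:5](C)[OH:2]`: a methyl group and the carbonyl oxygen O3 sit on C4, and the neighbouring carbon C5 carries a methyl group, a hydrogen and C9.

In this step a carbon-carbon bond forms, a carbon-oxygen bond forms, a hydrogen-oxygen bond forms, a carbon-carbon bond breaks, a hydrogen-oxygen bond breaks and a carbon-oxygen double bond becomes a single bond; the steps of its class, steps that start from two molecules, taken from a public data set and computed anew, all share this pattern of bonds between the same elements.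

Of a structure only the changing bonds, and which of them have an atom in common, decide on membership; 10 non-hydrogen atoms is the largest member's size.

The first molecule, `C[C:4](=[O:3])[CH:5](C)[CH:9](N)N`, is a ketone with C4 as its carbonyl carbon, and C9 bears two amino groups and a hydrogen. The second molecule, `[OH2:2]`, is water, with H2 as one of the two hydrogens on O2. On the carbon skeleton, C9-C5 breaks and C4-C9 forms: the carbon with the two amino groups is now attached to C4 in place of C5. On the water side, O2-H2 breaks and C5-O2 forms, which places the oxygen of water on C5. H2 goes to the carbonyl oxygen: O3-H2 forms, and C4-O3 drops to a single bond. At the saddle point the reacting atoms form a ring of six atoms. The product, `C[CH:5]([OH:2])[C:4](C)([OH:3])[CH:9](N)N`, has hydroxyl groups on two neighbouring carbons: C4 now bears O3 with the former H2 as well as C9, and C5 bears O2.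

Electronic energies in the gas phase, barriers from the separated molecules; both levels on geometries from B3LYP-D3(BJ)/def2-SVP.

This step's barrier is 65.4 kcal/mol at M06-2X/def2-TZVP and 65.5 kcal/mol at ωB97M-V/def2-TZVP: it moves by +0.1 kcal/mol.

Of its class 33 steps are computed alike: for them that move has a median of -0.2 kcal/mol, and eight of ten lie between -0.8 kcal/mol and +0.6 kcal/mol: this step lies inside that span.

In the median the class hardly moves, by -0.2 kcal/mol: what matters is the allowance; for a next step of this class computed alike, add the class's median to its barrier at M06-2X/def2-TZVP and allow 0.8 kcal/mol either way for the barrier at ωB97M-V/def2-TZVP: the sum lay that near in eight of ten or more of the steps counted.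

Taken as it is, this step's barrier at M06-2X/def2-TZVP misses the one at ωB97M-V/def2-TZVP by 0.1 kcal/mol; adding the median gives 65.2 kcal/mol and leaves 0.3 kcal/mol: within the allowance; here the barrier at M06-2X/def2-TZVP taken as it is lies nearer than the sum.

This step belongs to the 33 steps counted.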